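Start with the drawing of the ester case: `COC(=O)[C:5]1=[CH:7][CH:1]=[CH:2][CH2:4][S:3]1>>COC(=O)[C:5](/[CH:7]=[CH:1]\[CH:2]=[CH2:4])=[S:3]`. The ring has six atoms, one of them sulfur. The methoxycarbonyl group sits on C5, and C5 is bonded to S3, one end of the bond that breaks. C4, the other end, is a saturated ring carbon carrying two hydrogens. The partner reaction starts from `CO[C:5]1=[CH:7][CH:1]=[CH:2][CH2:4][S:3]1`, where a methoxy group stands on C5 and the rest of the ring is unchanged.

In both reactions S3-C4 breaks and the ring opens to a chain. S3-C5 rises to a double bond, so the varied group ends up on the carbon of a thiocarbonyl. C4 becomes a methylene end and C4-C2 rises to a double bond. C1-C7 also rises to a double bond, while C2-C1 and C7-C5 each drop to a single bond.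

From these drawings the forecaster reasoned that the oxygen lone pair of a methoxy group would feed into the carbon of the forming thiocarbonyl. An ester group on that carbon was expected to hold the closed ring in place by conjugation and to compete with the new thiocarbonyl. It concluded that the methoxy member would have the lower barrier and guessed a definite size for the gap.

Unless something else is named, an energy here is an electronic energy at ωB97M-V/def2-TZVP on geometries from B3LYP-D3(BJ)/def2-SVP in the gas phase and a barrier is counted from the reactant at its lowest located minimum. On direction, the blind forecast that the methoxy member would have the lower barrier holds: the barrier in electronic energy above the reactant at its lowest located minimum at ωB97M-V/def2-TZVP//B3LYP-D3(BJ)/def2-SVP in the gas phase for the methoxycarbonyl member, 35.8 kcal/mol, is higher than that for the methoxy member, 25.8 kcal/mol. The blind forecast of 3.0 kcal/mol for the gap by which the methoxy member would lie below the other, both barriers taken in electronic energy above the reactant at its lowest located minimum at ωB97M-V/def2-TZVP//B3LYP-D3(BJ)/def2-SVP in the gas phase, came out 7.0 kcal/mol too small. In the calculation, the barrier in electronic energy above the reactant at its lowest located minimum at ωB97M-V/def2-TZVP//B3LYP-D3(BJ)/def2-SVP in the gas phase of the methoxy member lies 10.0 kcal/mol below that of the methoxycarbonyl member. The same pair can be read a second way: the barrier in electronic energy above the reactant at its lowest located minimum at B3LYP-D3(BJ)/def2-SVP in the gas phase for the methoxy member, 18.1 kcal/mol, is lower than that for the methoxycarbonyl member, 28.5 kcal/mol.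

Now the computed transition states. Bond orders are Wiberg bond orders in the IAO basis and charges are IAO charges, at B3LYP-D3(BJ)/def2-SVP. The transition state is late in both members. Where each step ends belongs beside that: the reaction energy in electronic energy between the reactant and the product, each at its lowest located minimum at ωB97M-V/def2-TZVP//B3LYP-D3(BJ)/def2-SVP in the gas phase for the methoxy member, 6.3 kcal/mol, is lower than that for the methoxycarbonyl member, 25.3 kcal/mol.

Next come the two ends of the breaking bond. At the carbon end, the charge on C4 at the transition state of the methoxycarbonyl member, -0.21 e, and that at the transition state of the methoxy member, -0.20 e, are about the same. At the sulfur end, on the atom bonded to the carbon that carries the varied group, the charge on S3 at the transition state of the methoxycarbonyl member, -0.01 e, is more positive than that at the transition state of the methoxy member, -0.10 e.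

Does the charge on S3 go along with the barrier in this pair?

In this pair the lower barrier in electronic energy above the reactant at its lowest located minimum at ωB97M-V/def2-TZVP//B3LYP-D3(BJ)/def2-SVP in the gas phase goes with the more negative charge on S3 at the transition state.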